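`N=[C:8]=[N:5][C:4](=O)[OH:3]`

Four atoms, O3, C4, N5 and C8, make up the ring in which the bonds change at the saddle point of `N=[C:8]=[N:5][C:4](=O)[OH:3]>>[H]/N=[C:8](/[N:5]=[C:4]=O)[OH:3]`. In the reactant `N=[C:8]=[N:5][C:4](=O)[OH:3]` the hydroxyl oxygen O3 is bonded to the carbonyl carbon C4. C4 is bonded to N5, and N5 is joined by a double bond to C8, the central carbon of the cumulated unit that ends in an imine nitrogen. In the product `[H]/N=[C:8](\[OH:3])[N:5]=[C:4]=O` the hydroxyl group stands on C8. Two events can be read from the drawings: O3-C8 forms and C4-O3 breaks. Within the chain that links the two carbons, N5-C8 drops to a single bond and C4-N5 rises to a double bond, so the cumulated unit now lies on the side of C4, with the former carbonyl oxygen at its end. The hydroxyl group thus migrates from one carbon to the other across N5, and its hydrogen stays on O3 throughout.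

The saddle point and the minima on both sides were optimised at B3LYP-D3(BJ)/def2-SVP; the other levels are single points on these structures. How high is the barrier of this migration at the geometry's own level, and what do the other levels give for it? For the energies one convention applies: what follows is electronic energy at B3LYP-D3(BJ)/def2-SVP in the gas phase wherever nothing else is named, with each barrier counted from the minimum at the reactant end of the path. According to the calculation, the barrier in electronic energy above the minimum at the reactant end of the path in the gas phase, always with the saddle point and the minima on both sides as optimised at B3LYP-D3(BJ)/def2-SVP, comes to 39.0 kcal/mol at B3LYP-D3(BJ)/def2-SVP, 39.4 kcal/mol at B3LYP/def2-SVP and 40.7 kcal/mol at M06-2X/def2-TZVP. The two levels that carry the same basis set differ in the dispersion term alone: at B3LYP-D3(BJ)/def2-SVP, in electronic energy, the D3(BJ) dispersion term moves the barrier, counted from the minimum at the reactant end of the path, by 0.4 kcal/mol, which counts as about the same. Next comes the level with the other name and the other basis set: set against B3LYP-D3(BJ)/def2-SVP, M06-2X/def2-TZVP//B3LYP-D3(BJ)/def2-SVP raises the barrier, counted from the minimum at the reactant end of the path, by 1.8 kcal/mol, both in electronic energy in the gas phase. What do the three levels give for the energy between the two minima? The geometry's own level yields a -0.8 kcal/mol reaction energy in electronic energy between the minima at the two ends of the path at B3LYP-D3(BJ)/def2-SVP in the gas phase. Without the dispersion term the computed value is a -0.6 kcal/mol reaction energy in electronic energy between the minima at the two ends of the path at B3LYP/def2-SVP//B3LYP-D3(BJ)/def2-SVP in the gas phase. The remaining single point returns a -0.5 kcal/mol reaction energy in electronic energy between the minima at the two ends of the path at M06-2X/def2-TZVP//B3LYP-D3(BJ)/def2-SVP in the gas phase.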